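`C1CC1[C:3]([CH2:4][CH2:6][CH:2]=[CH2:7])=[CH2:9]`

Six carbon atoms make up the ring in which the bonds change at the saddle point: C3, C4, C6, C2, C7 and C9, arranged as a chair. The starting molecule is `C1CC1[C:3]([CH2:4][CH2:6][CH:2]=[CH2:7])=[CH2:9]`, a chain with a terminal double bond at each end of the reacting part and a cyclopropyl group on C3.

Which bonds must change? The open ends C7 and C9 are joined in the product, so C7-C9 forms. The link in the middle of the chain, C6-C4, breaks. C2-C6 rises to a double bond and C4-C3 rises to a double bond. C7-C2 drops to a single bond and C3-C9 drops to a single bond. The cyclopropyl group stays on C3 throughout.

What comes out? The product is `C1CC1[C:3](=[CH2:4])[CH2:9][CH2:7][CH:2]=[CH2:6]`, and with the labels taken away it is `C=CCCC(=C)C1CC1`, the same constitution as the reactant. Only the labels tell the two sides apart.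

Where do the geometries come from? The saddle point and the minima on both sides were optimised at B3LYP-D3(BJ)/def2-SVP in the gas phase, and every other level is a single point on those structures. On the convention for the energies: unless something else is named, an energy here is an electronic energy at B3LYP-D3(BJ)/def2-SVP in the gas phase, and a barrier is counted from the reactant at its lowest located minimum.

How much does the barrier of this step depend on the level chosen, and in which direction does each change of level take it? Three other levels were applied, and each one is taken here from the geometry's own level.

What happens when the same basis set is kept and the other form of this functional is used? For this saddle point, in electronic energy in the gas phase, the change from B3LYP-D3(BJ)/def2-SVP to B3LYP/def2-SVP//B3LYP-D3(BJ)/def2-SVP raises the barrier, counted from the reactant at its lowest located minimum, by 2.4 kcal/mol.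

What does the other basis set do? Here, in electronic energy in the gas phase, the change from B3LYP-D3(BJ)/def2-SVP to B3LYP-D3(BJ)/def2-TZVP//B3LYP-D3(BJ)/def2-SVP moves the barrier, counted from the reactant at its lowest located minimum, by 0.2 kcal/mol, which counts as about the same.

And the remaining level? In this case, in electronic energy in the gas phase, the change from B3LYP-D3(BJ)/def2-SVP to M06-2X/def2-TZVP//B3LYP-D3(BJ)/def2-SVP raises the barrier, counted from the reactant at its lowest located minimum, by 3.0 kcal/mol.

How high, then, is the barrier itself at each of the four levels? In the calculation, with the saddle point and the minima on both sides kept as optimised at B3LYP-D3(BJ)/def2-SVP, the barrier in electronic energy above the reactant at its lowest located minimum in the gas phase comes to 32.3 kcal/mol at B3LYP-D3(BJ)/def2-SVP, 34.6 kcal/mol at B3LYP/def2-SVP, 32.5 kcal/mol at B3LYP-D3(BJ)/def2-TZVP and 35.3 kcal/mol at M06-2X/def2-TZVP.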